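I start with what is drawn. `O=C1CC[N+:9](=[CH2:8])[N-:1]1` is a five-membered ring. N1 carries the negative charge and is bonded to the carbonyl carbon. N9 carries the positive charge and holds the methylene carbon C8 by a double bond. N1 and N9 are bonded to each other. The partner is `C[Se][CH:2]=[CH2:7]`. Its C2 bears the methylseleno group, and C7 is a methylene end.

I count two reacting ends on each side, so two pairings exist. In the first pairing, C8-C7 forms and N1-C2 forms: `O=C1CC[N+:9](=[CH2:8])[N-:1]1.C[Se][CH:2]=[CH2:7]>>C[Se][C@H:2]1[N:1]2C(=O)CC[N:9]2[CH2:8][CH2:7]1`. The substituted carbon C2 ends up bonded to nitrogen. In the second pairing, C8-C2 forms and N1-C7 forms: `O=C1CC[N+:9](=[CH2:8])[N-:1]1.C[Se][CH:2]=[CH2:7]>>C[Se][C@H:2]1[CH2:8][N:9]2CCC(=O)[N:1]2[CH2:7]1`. Here C2 ends up bonded to carbon. In both, C8-N9 drops to a single bond and C2-C7 drops to a single bond. Each pairing comes in two shapes, endo and exo. That makes four paths from the same two molecules, and I commit to that fork.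

The forecaster reasoned that the methylseleno group would make C7 the nucleophilic end of the alkene. It reasoned that C8 would be the electrophilic end of the dipole. It thought that N1 would be the electron-rich end and that C2 could carry positive character. The forecaster expected that pairing C7 with C8 would be the electronic match. It expected that both nitrogen paths would lie below both carbon paths. It judged that exo would lie below endo within each pairing.

Now the barriers. The setting, unless another is named: electronic energy, ωB97M-V/def2-TZVP//B3LYP-D3(BJ)/def2-SVP, the gas phase, with a barrier measured from the separated molecules. The blind forecast that the barriers would rise in the order the exo substituted carbon at nitrogen path, the endo substituted carbon at nitrogen path, the exo substituted carbon at carbon path and the endo substituted carbon at carbon path does not hold: in rising order of the barrier in electronic energy above the separated molecules at ωB97M-V/def2-TZVP//B3LYP-D3(BJ)/def2-SVP in the gas phase: the exo substituted carbon at nitrogen path, 6.9 kcal/mol; the endo substituted carbon at nitrogen path, 8.9 kcal/mol, and the endo substituted carbon at carbon path, 9.4 kcal/mol, about the same; the exo substituted carbon at carbon path, 12.0 kcal/mol.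

I put the two paths of the first pairing side by side. The barrier in electronic energy above the separated molecules at ωB97M-V/def2-TZVP//B3LYP-D3(BJ)/def2-SVP in the gas phase of the exo substituted carbon at nitrogen path lies 2.0 kcal/mol below that of the endo substituted carbon at nitrogen path. The exo substituted carbon at nitrogen path is favoured over the endo substituted carbon at nitrogen path, of the paths computed.

Now the second pairing, one path at a time. The barrier in electronic energy above the separated molecules at ωB97M-V/def2-TZVP//B3LYP-D3(BJ)/def2-SVP in the gas phase of the exo substituted carbon at nitrogen path lies 2.5 kcal/mol below that of the endo substituted carbon at carbon path. The barrier in electronic energy above the separated molecules at ωB97M-V/def2-TZVP//B3LYP-D3(BJ)/def2-SVP in the gas phase of the exo substituted carbon at carbon path lies 5.1 kcal/mol above that of the exo substituted carbon at nitrogen path.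

I check the barriers at the level of the geometries too. I note a 2.3 kcal/mol barrier in electronic energy above the separated molecules at B3LYP-D3(BJ)/def2-SVP in the gas phase on the endo substituted carbon at nitrogen path. Next comes a 7.8 kcal/mol barrier in electronic energy above the separated molecules at B3LYP-D3(BJ)/def2-SVP in the gas phase on the exo substituted carbon at carbon path. Then I have a 0.5 kcal/mol barrier in electronic energy above the separated molecules at B3LYP-D3(BJ)/def2-SVP in the gas phase on the exo substituted carbon at nitrogen path. And I have a 5.2 kcal/mol barrier in electronic energy above the separated molecules at B3LYP-D3(BJ)/def2-SVP in the gas phase on the endo substituted carbon at carbon path.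

Then the two sides of each reaction. In rising order of the reaction energy in electronic energy between the separate, relaxed molecules of the two sides at ωB97M-V/def2-TZVP//B3LYP-D3(BJ)/def2-SVP in the gas phase: the endo substituted carbon at carbon path, -46.3 kcal/mol, and the exo substituted carbon at carbon path, -46.3 kcal/mol, and the endo substituted carbon at nitrogen path, -46.0 kcal/mol, and the exo substituted carbon at nitrogen path, -46.0 kcal/mol, about the same.

Now I go inside the saddle points. The charges are IAO charges and the bond orders are of Wiberg's kind, in the IAO basis, at B3LYP-D3(BJ)/def2-SVP. The transition state is early in all four paths.

I take the new bonds path by path. C8-C7 stands at 46% of its change in bond order at the transition state of the endo substituted carbon at nitrogen path, and N1-C2 stands at 22% of its change in bond order. C8-C7 is further along than N1-C2 at the transition state of the endo substituted carbon at nitrogen path.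

The exo partner of that path is my next stop. C8-C7 stands at 45% of its change in bond order at the transition state of the exo substituted carbon at nitrogen path, and N1-C2 stands at 20% of its change in bond order. At the transition state of the exo substituted carbon at nitrogen path, N1-C2 is less advanced than C8-C7.

I move to the second pairing. C8-C2 stands at 39% of its change in bond order at the transition state of the endo substituted carbon at carbon path, and N1-C7 stands at 34% of its change in bond order. At the transition state of the endo substituted carbon at carbon path, C8-C2 and N1-C7 are about equally far along. Its exo path remains. C8-C2 stands at 41% of its change in bond order at the transition state of the exo substituted carbon at carbon path, and N1-C7 stands at 34% of its change in bond order.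

Bonds are done, and I turn to charges. I read C8 on each path. The calculation has -0.15 e on C8 at the transition state of the endo substituted carbon at nitrogen path and -0.15 e on C8 at the transition state of the exo substituted carbon at nitrogen path. It has -0.16 e on C8 at the transition state of the exo substituted carbon at carbon path and -0.17 e on C8 at the transition state of the endo substituted carbon at carbon path.

I read N1 as well. In rising order of the charge on N1 at the transition state: the endo substituted carbon at nitrogen path, -0.33 e, and the exo substituted carbon at nitrogen path, -0.33 e, about the same; the exo substituted carbon at carbon path, -0.29 e, and the endo substituted carbon at carbon path, -0.28 e, about the same.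

Does the charge on N1 at the transition state go along with the barrier here?

Among the four paths, in every pair that differs in both, the lower barrier in electronic energy above the separated molecules at ωB97M-V/def2-TZVP//B3LYP-D3(BJ)/def2-SVP in the gas phase goes with the more negative charge on N1 at the transition state; in two further pairs the barrier differs though that charge does not.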